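Bonds to track in `O=[N+]([O-])c1ccc(-c2ccc(-[c:2]3[o:8][c:9](=O)[s:6][n:3]3)o2)cc1>>O=[C:9]=[O:8].O=[N+]([O-])c1ccc(-c2ccc([C:2]#[N+:3][S-:6])o2)cc1`: C2-O8 and S6-C9 break, while C2-N3 and C9-O8 change order. As drawn, from left to right, this step is a loss of carbon dioxide from a 1,3,4-oxathiazol-2-one to a nitrile sulfide.

Note to self on the reactant: it is a row of three rings joined by single bonds. At one end sits a benzene ring with a nitro group, para to its link to the furan. The nitro group is drawn with a formal plus on nitrogen and a formal minus on one oxygen. The furan is the middle ring, attached through the two carbons next to its ring oxygen: one carries the benzene ring, the other is bonded to C2. At the far end is the five-membered ring, which runs C2, O8, C9, S6, N3 and back to C2. All the reacting atoms are in this ring. C2 carries the furan as its only substituent. C9 is the carbonyl carbon, with its exocyclic oxygen and with O8 and S6 as ring neighbours. S6 and N3 carry no substituents, and neither has a hydrogen.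

Breaking C2-O8 and S6-C9 opens the ring at two places and releases O8, C9 and the carbonyl oxygen as one small molecule. C9-O8 rises to a double bond, which gives C9 two double bonds to oxygen: carbon dioxide. The fragment left behind is an open chain, with C2-N3 drawn as a triple bond, a formal plus on N3 and a formal minus on the terminal S6. The sulfur-nitrogen bond stays in place.

Electronic energies in the gas phase, barriers from the reactant at its lowest located minimum; both levels on geometries from B3LYP-D3(BJ)/def2-SVP. This step's barrier is 36.0 kcal/mol at B3LYP/def2-SVP and 35.7 kcal/mol at B3LYP-D3(BJ)/def2-SVP: it moves by -0.3 kcal/mol. The 97 steps of its class computed alike show -0.2 kcal/mol in the median for that change, eight of ten between -0.4 kcal/mol and -0.1 kcal/mol: this step lies inside that span. A small median move, -0.2 kcal/mol: on a next step of this class computed alike allow for 0.2 kcal/mol around the barrier at B3LYP/def2-SVP with the median added: so near the sum came to the barrier at B3LYP-D3(BJ)/def2-SVP in eight of ten or more of these steps. This step's own sum, 35.8 kcal/mol, misses its barrier at B3LYP-D3(BJ)/def2-SVP by 0.1 kcal/mol: within the allowance. This step's barrier is better taken from ωB97M-V/def2-TZVP, which on the same geometries gives 44.3 kcal/mol.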